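Start with what hangs on the reacting atoms, as drawn: `[CH2:5]=[O+:3][O-:2].CC(=O)c1ccc([CH:9]=[CH2:8])cc1>>CC(=O)c1ccc([C@@H:9]2[CH2:5][O:3][O:2][CH2:8]2)cc1`. The step drawn here, read from left to right, is a 1,3-dipolar cycloaddition of a carbonyl oxide to an alkene.

The carbonyl oxide is the bare parent: a chain of three atoms in which C5 carries two hydrogens and nothing else, O3 carries the formal plus charge, and O2, at the end of the chain, carries the formal minus charge. The alkene has a methylene end, C8, with two hydrogens, and a second carbon, C9, with one hydrogen and a benzene ring. That ring has an acetyl group on the position opposite the alkene. The right-hand side is one molecule, a cyclic peroxide: a five-membered ring with two neighbouring oxygens and a benzene ring as its one substituent. Two new bonds join the partners: C5-C9 forms between the carbon of the carbonyl oxide and the ring-bearing alkene carbon, and O2-C8 forms between the end oxygen and the methylene end. C5-O3 drops to a single bond, and C9-C8 drops to a single bond. Both formal charges are gone on the product side. In the product, C9 carries one hydrogen and the benzene ring and has C5 and C8, both methylene carbons, as its ring neighbours; O3 sits on C5 and O2 sits on C8.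

By reaction energy is meant the difference between the separate, relaxed molecules of the two sides; the energies are electronic, in the gas phase; one set of geometries, optimised at B3LYP-D3(BJ)/def2-SVP, serves both levels. At B3LYP/def2-SVP this step's reaction energy is -59.5 kcal/mol; at B3LYP-D3(BJ)/def2-SVP it is -64.5 kcal/mol; the shift is -5.0 kcal/mol. Within the class, over 241 counted steps, the shift has its median at -5.2 kcal/mol; -6.5 kcal/mol to -4.5 kcal/mol holds eight of ten; this step, one of those counted, lies inside that span. On a further step of the class, its reaction energy at B3LYP/def2-SVP less 5.2 kcal/mol stands for the one at B3LYP-D3(BJ)/def2-SVP; 1.3 kcal/mol is the margin, as far as that span reaches from the median; such a margin covers the move from one level to the other and says nothing of the error left at the second. Applied to this step, the rule turns -59.5 kcal/mol into -64.7 kcal/mol (less 5.2 kcal/mol); the value computed at B3LYP-D3(BJ)/def2-SVP is -64.5 kcal/mol; the difference, 0.2 kcal/mol, is inside the margin.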